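Begin with what the forecaster had in front of it: the drawn structures and the list of bonds that change, and not one number from the calculation. You get the same view: `CC(C)[C@H]1C(=O)NC(=O)[C@@H](c2ccccc2)[N@@H+:9]1[C@:10](Oc1ccccc1)(OC(C)(C)C)[O-:1].c1ccc[nH:7][c:11]1=[O:4]>>[OH:1][C@@:10](Oc1ccccc1)(OC(C)(C)C)[N:9]1[C@H](C(NC([C@H]1c1ccccc1)=O)=O)C(C)C.[OH:4][c:11]1[n:7]cccc1`. The change drawn is a proton relay via 2-pyridone that turns a zwitterionic tetrahedral adduct into the neutral one.

What can you read off the drawing? The substrate has a six-membered ring with two carbonyl groups, an isopropyl group and a phenyl group. N9 carries H9 and a positive formal charge, and it is bonded to C10. C10 bears O1 with a negative formal charge, a phenoxy group and a tert-butoxy group. In the pyridone, H7 sits on N7, and O4 is the carbonyl oxygen on C11. Two bonds break, N9-H9 and N7-H7, and two form, O1-H7 and H9-O4.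

What would you make of that with no computer at hand? The forecaster reasoned that nothing screened the two charges in the gas phase. It reasoned that neutralising them would release a large driving force. It mistakenly judged O1 a far stronger base than the deprotonated pyridone nitrogen, though the ammonium and the two other oxygens on C10 make O1 the weaker base. It judged the ammonium a strong acid. It expected the barrier to be mainly the cost of tightening the cyclic array of the two molecules.

How far should each proton have moved at the transition state? From its mistaken ranking of the bases, the forecaster reasoned that O1 was the most powerful driver and that it stretched N7-H7 at the minimum. H7 should then sit near the midpoint between N7 and O1, slightly closer to N7. H9 should stay closer to N9, with N9-H9 only modestly stretched. The forecaster argued that O4 would become strongly basic only once H7 had left.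

Now to the calculation. The scale is gas-phase free energy (1 atm, 298 K, low modes after Grimme), from the minimum at the start of the path; at the start of the path the molecules form one complex. Behind geometries and energies stands the neural network potential OrbMol v2.

How large is the barrier? The saddle point comes with a barrier of 3.4 kcal/mol. The blind guess of 3.5 kcal/mol for the barrier lies 0.1 kcal/mol over the calculated value. For the step as a whole, the computation gives a -0.9 kcal/mol reaction energy, from the first minimum to the last, with the products together as one complex. At this level, and between those minima, the driving force is smaller than the forecaster expected. Just one starting conformer and arrangement of the partners was followed.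

Now look at the transition state itself, beginning with the two bonds that form. Wiberg bond orders are those of GFN2-xTB. At O1 the optimised structure shows O1-H7 measuring 1.42 Å at the saddle and an O1-H7 bond order of 0.23. At O4 you find H9-O4 measuring 1.18 Å at the transition state and an H9-O4 bond order of 0.48. The products have an O1-H7 length of 1.00 Å at the path's end and an H9-O4 distance of 0.99 Å at the product end of the path. Between the heavy atoms, the saddle point has a C10-O1 bond order of 1.20 in the transition state, an N9-C10 bond order of 0.81 and an O4-C11 bond order of 1.33.

What about the bonds that break? The N9-H9 bond shows an N9-H9 bond order of 0.38. In the reactant you read an N9-H9 distance of 1.04 Å at the reactant end of the path, and the saddle point has N9-H9 measuring 1.34 Å at the transition state. The forecast of 1.15 Å for N9-H9 is 0.19 Å shorter than the calculated value.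

Last comes the pyridone side. There the saddle point shows an N7-H7 bond order of 0.65. The reactant has N7-H7 measuring 1.04 Å at the reactant end of the path, and the saddle point has an N7-H7 separation of 1.12 Å at the saddle point. The guess of 1.30 Å for N7-H7 is 0.18 Å longer than the calculated value. The potential aims to copy ωB97M-V in def2-TZVPD. A shift fitted to DFT on steps of this kind lowered the energy of the saddle point by three tenths of a kcal/mol.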